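`[CH2:6]=[N+:8]=[N-:9].Fc1cc(F)cc([C:3]#[CH:1])c1`

Five atoms make up the ring in which the bonds change: C6, N8, N9, C3 and C1. That ring is to be read off the drawing alone. The reaction as drawn is `[CH2:6]=[N+:8]=[N-:9].Fc1cc(F)cc([C:3]#[CH:1])c1>>Fc1cc(F)cc([C:3]2=[CH:1][CH2:6][N:8]=[N:9]2)c1`. As drawn, from left to right, this step is a 1,3-dipolar cycloaddition of a diazo compound to an alkyne.

On the left stand two partners. In one, C6 is a methylene carbon with two hydrogens, bonded to N8, which carries the formal positive charge, and N8 is bonded to N9, which carries the formal negative charge. In the other, C1 is the terminal alkyne carbon with its one hydrogen, and C3 is the alkyne carbon bonded to a benzene ring with two fluorine atoms. On the right, C6 is bonded to C1 and N9 is bonded to C3, so the chain of three atoms and the two alkyne carbons have closed into one five-membered ring. Two bonds must form, C6-C1 and N9-C3, and both belong to that same ring. C6-N8 drops to a single bond. C1-C3, triple on the left, is double in the ring. The formal charges on N8 and N9 are gone on the right.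

The drawing gives only the two ends. What lies between them has to come from the calculation, and its terms need stating. Here, barriers are counted from the complex of the two partners; unless something else is named they are given in electronic energy, in the gas phase, at B3LYP-D3(BJ)/def2-SVP. Throughout, bond orders are Wiberg bond orders in the IAO basis.

How far apart are C6 and C1, and N9 and C3, at the opening of the stretch in which the bonds change? At 2% of the stretch of the path in which the bonds change the electronic energy at B3LYP-D3(BJ)/def2-SVP in the gas phase is 8.8 kcal/mol above the complex of the two partners, with C6-C1 at 2.55 Å (bond order 0.08), N9-C3 at 2.75 Å (0.04).

How high is the barrier that the two partners have to cross? The calculation gives a barrier of 15.4 kcal/mol above the complex of the two partners, in electronic energy at B3LYP-D3(BJ)/def2-SVP in the gas phase. Beside it stands a barrier of 17.9 kcal/mol above the complex of the two partners, in electronic energy at ωB97M-V/def2-TZVP//B3LYP-D3(BJ)/def2-SVP in the gas phase.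

Where does the transition state lie on the way? 26% of the stretch of the path in which the bonds change lies before the transition state. And how far have the two new bonds come there? The two forming bonds have made 25% of their change in bond order at the transition state, on average: by that measure (under 40% early, over 60% late) it is early; where it lies on the way, in per cent of the stretch, is another measure. Which of the two has come further? At the transition state, C6-C1 is further along than N9-C3.

Do C6-C1 and N9-C3 change together, or one after the other? Along the path N9-C3 lags behind C6-C1. At what point of the stretch does each reach the midpoint of its change? C6-C1 reaches half of its change at 36% of the stretch of the path in which the bonds change, and N9-C3 reaches half of its change at 63% of that stretch. The path runs in one stage.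

How long are C6-C1 and N9-C3 at the middle of the stretch? At 50% of the stretch of the path in which the bonds change the electronic energy at B3LYP-D3(BJ)/def2-SVP in the gas phase is 2.0 kcal/mol above the complex of the two partners, with C6-C1 at 1.78 Å (bond order 0.79), N9-C3 at 2.32 Å (0.43).

From the point at 50% of that stretch the energy has 54.8 kcal/mol yet to fall to the minimum at the product end of the path. The reaction as drawn has a -52.8 kcal/mol reaction energy between the minima at the two ends of the path, in electronic energy at B3LYP-D3(BJ)/def2-SVP in the gas phase.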